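`CS(=O)(=O)[C-:7]([N+:4](C)=[CH2:1])[C:5](CC#N)=[O:9]`

C1-O9 is the one bond to be made in `CS(=O)(=O)[C-:7]([N+:4](C)=[CH2:1])[C:5](CC#N)=[O:9]>>CS(=O)(=O)[C:7]1=[C:5](CC#N)[O:9][CH2:1][N:4]1C`.

As drawn, from left to right, this step is a ring closure of an acyl azomethine ylide to a 4-oxazoline.

What stands on the left? The reactant is an open chain with two formal charges: C7 carries the minus charge and N4 the plus charge. N4 is bonded to C7, and its double bond runs to the methylene end C1. C7 is also bonded to C5, the carbonyl carbon, whose double bond runs to O9. The chain C1, N4, C7, C5, O9 thus has C1 and O9 at its two ends.

What stands on the right? The product is a five-membered ring, with the atoms C7, C5, O9, C1 and N4 in that order, and it has no formal charge on any atom.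

Which drawn bonds change besides the new one? N4-C1 drops to a single bond. C5-O9 drops to a single bond. C7-C5 rises to a double bond, the one double bond of the ring. No bond is gone outright.

What sits at the reacting atoms? C1 bears two hydrogens. N4 bears a methyl group, C5 a cyanomethyl group, and C7 a methylsulfonyl group, bonded through its sulfur.

Both levels are run on one set of geometries, from B3LYP-D3(BJ)/def2-SVP; reaction energies are differences between the reactant and the product, each at its lowest located minimum; all energies are electronic energies in the gas phase.

The reaction energy of this step is -9.8 kcal/mol at B3LYP/def2-SVP, -7.3 kcal/mol at B3LYP-D3(BJ)/def2-SVP: a shift of +2.5 kcal/mol.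

For this class (55 counted steps), the shift has a median of +1.0 kcal/mol, eight of ten from +0.4 kcal/mol to +1.7 kcal/mol; this step is among those counted and lies over that span.

For a further step of this class, add 1.0 kcal/mol to its reaction energy at B3LYP/def2-SVP to estimate the one at B3LYP-D3(BJ)/def2-SVP, usually to within 0.7 kcal/mol (how far that span reaches from its median); the margin tells how well the one level can stand in for the other in this class, not how accurate either is; a margin of more than half the median (0.7 kcal/mol on 1.0 kcal/mol) leaves the sign of the shift settled in eight cases of ten and its size open between +0.4 kcal/mol and +1.7 kcal/mol: what carries over is which way, not how far.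

Applied to this step, the rule turns -9.8 kcal/mol into -8.8 kcal/mol (plus 1.0 kcal/mol); the value computed at B3LYP-D3(BJ)/def2-SVP is -7.3 kcal/mol, 1.5 kcal/mol away, outside the margin; without the median shift the two values lie 2.5 kcal/mol apart.

How often such an estimate holds was counted on some computed cases of the class; for further cases it may hold less often.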